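`CC/[CH:2]=[N+:8](/C)[O-:1].C1CC1[CH:7]=[CH2:6]`

The ring in which the bonds change holds five atoms: C2, N8 and O1 from one partner, C6 and C7 from the other. The reaction as drawn is `CC/[CH:2]=[N+:8](/C)[O-:1].C1CC1[CH:7]=[CH2:6]>>CC[C@H:2]1[N:8](C)[O:1][C@H:7](C2CC2)[CH2:6]1`. As drawn, from left to right, this step is a 1,3-dipolar cycloaddition of a nitrone to an alkene.

The dipole is `CC/[CH:2]=[N+:8](/C)[O-:1]`. C2 carries an ethyl group and one hydrogen and is double-bonded to N8, the middle atom of the unit C2, N8, O1. N8 also carries a methyl group and a formal positive charge, while O1, singly bonded to N8, carries the formal negative charge. The alkene is `C1CC1[CH:7]=[CH2:6]`, with a cyclopropyl group on C7 and a methylene end at C6.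

Reading across to `CC[C@H:2]1[N:8](C)[O:1][C@H:7](C2CC2)[CH2:6]1`, two bonds form. C2-C6 joins the carbon end of the dipole to the methylene end of the alkene, and O1-C7 joins the oxygen to the carbon that bears the cyclopropyl group. The ring so closed runs C2, N8, O1, C7, C6 and back to C2. C2-N8 drops to a single bond, and C6-C7 drops to a single bond. The drawn ring holds no double bond, and N8 and O1 carry no formal charge in it. The transition state is endo, with the cyclopropyl group as the reference group.

What the drawings leave open is the height of the path and the place of its saddle point. Those matters need the calculation. Here the level is B3LYP-D3(BJ)/def2-SVP in the gas phase, energies are told in electronic energy and a barrier is measured from the complex of the two partners, save where something else is named. Bond orders are Wiberg bond orders in the IAO basis and charges are IAO charges. The path runs in one stage.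

On the climb, the atoms to read are C2 and C6, and O1 and C7: the point at 24% of the stretch of the path in which the bonds change has an electronic energy at B3LYP-D3(BJ)/def2-SVP in the gas phase of 13.4 kcal/mol above the complex of the two partners, with 2.46 Å for C2-C6 (bond order 0.14), 2.43 Å for O1-C7 (0.12).

Where does the transition state lie? The transition state is reached at 48% of the stretch of the path in which the bonds change. How high does it stand? The calculation gives a barrier that comes to 18.3 kcal/mol above the complex of the two partners, in electronic energy at B3LYP-D3(BJ)/def2-SVP in the gas phase. Beside it stands a barrier that comes to 21.4 kcal/mol above the complex of the two partners, in electronic energy at ωB97M-V/def2-TZVP//B3LYP-D3(BJ)/def2-SVP in the gas phase. How far have the two forming bonds come by then? At the transition state the two forming bonds stand, on average, at 38% of their change in bond order; under 40% counts as early and over 60% as late, so it is early; the per cent of the stretch measures something else, the place on the way.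

On the other side of the saddle point, C2-C6 and O1-C7 are again the bonds to read: the point at 99% of the stretch of the path in which the bonds change has an electronic energy at B3LYP-D3(BJ)/def2-SVP in the gas phase of 12.7 kcal/mol below the complex of the two partners, with 1.58 Å for C2-C6 (bond order 0.95), 1.60 Å for O1-C7 (0.84). At 99% of that stretch the path is not yet at its end: the energy there lies 7.7 kcal/mol above the minimum at the product end of the path. For the whole step the calculation finds a reaction energy that comes to -20.4 kcal/mol between the minima at the two ends of the path, in electronic energy at B3LYP-D3(BJ)/def2-SVP in the gas phase.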